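All the bonds that change in this step lie in the ring of the reactant, an oxetane: `N[CH:1]1[CH2:7][O:3][CH:2]1O>>N/[CH:1]=[CH:2]\O.[O:3]=[CH2:7]`. A class here gathers steps in which the same bonds change; in this step a carbon-carbon bond breaks, a carbon-oxygen bond breaks, a carbon-carbon single bond becomes a double bond and a carbon-oxygen single bond becomes a double bond; its fellow members are steps that start from one molecule, from two public data sets, recomputed here. The class takes in which changing bonds share an atom and leaves out all else in a structure; in size the members go up to 9 non-hydrogen atoms. The reactant `N[CH:1]1[CH2:7][O:3][CH:2]1O` is a saturated ring of four atoms, three carbons and one oxygen, joined in the sequence C1, C7, O3, C2 and back to C1. C1 bears an amino group and one hydrogen. C2 bears a hydroxyl group and one hydrogen beside its bond to the ring oxygen O3, the arrangement of a cyclic hemiacetal. C7 is a methylene carbon that links C1 to O3. Two ring bonds break in this step, C1-C7 and C2-O3; these two bonds lie opposite each other in the ring and share no atom. At the saddle point the reacting atoms C1, C7, O3 and C2 form a ring of four atoms. Of the two remaining ring bonds, C2-C1 rises to a double bond and C7-O3 rises to a double bond. One molecule becomes two. The products are `N/[CH:1]=[CH:2]\O`, an enol whose new double bond carries the amino group on C1 and the hydroxyl group on C2, on the same side as drawn, and `[CH2:7]=[O:3]`, formaldehyde, whose carbonyl group is made of C7 and O3. One level throughout, B3LYP-D3(BJ)/def2-SVP, gas phase, geometries and harmonic frequencies included; in this class one molecule passes through the saddle point; each barrier is taken from the minimum at the reactant end of the path. No vibration is ever at rest; what all of them keep at absolute zero is the zero-point energy, and its change enters the barrier. This step's barrier is 58.5 kcal/mol in electronic energy and 55.4 kcal/mol with zero-point energy: a correction of -3.1 kcal/mol. The class is counted over 90 steps: their median correction is -3.1 kcal/mol, and four in five of them fall between -4.0 kcal/mol and -2.4 kcal/mol; the step told here lies inside that range. On a further step of the class take 3.1 kcal/mol off the electronic barrier and keep a margin of 0.9 kcal/mol: that held in at least four of five counted steps. Checked on this step itself: 55.4 kcal/mol from the rule, 55.4 kcal/mol from the calculation, a distance of 0.0 kcal/mol, inside the margin.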